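Look at the reaction as drawn: `c1(C[C@H](C(=O)c2ccc(cc2O)O)[OH:2])cc(O)c(cc1)O.Cn1c[n+:4](cc1)[C:3](=O)C.C([O-:8])(=O)C>>[O:2]([C@H](Cc1cc(O)c(cc1)O)C(c1c(O)cc(cc1)O)=O)[C:3](C)=O.O=C(C)[OH:8].c1cn(C)c[n:4]1`. O2-C3 and H2-O8 are the bonds that form, and C3-N4 and O2-H2 are the bonds that break. The drawing shows an acyl transfer from an acyl imidazolium ion to an alcohol, with a carboxylate taking the proton.

What sits on these atoms? O2 is the oxygen of a hydroxyl group, and H2 is its hydrogen. The carbon that bears O2 is a stereocentre. It also carries a ketone carbonyl group, joined to a ring with two hydroxyl groups, and a methylene group, joined to a second ring with two hydroxyl groups. Those ring hydroxyl groups stand unchanged on both sides of the drawn reaction. C3 is the carbonyl carbon of the acetyl group, with a methyl group and a carbonyl oxygen on it, and in the acetyl methylimidazolium it is bonded to N4. That ring nitrogen bears the formal positive charge as drawn. O8 is an oxygen of the acetate, and it bears the formal negative charge. In the products, O2 carries the acetyl group as an ester, O8 carries the former H2, and N4 is a neutral ring nitrogen.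

Now you can put the open questions. At the transition state, how close are O2 and C3? And which oxygen is H2 nearer to? The optimised structure has O2-C3 at 1.99 Å and H2-O8 at 1.00 Å and C3-N4 at 1.51 Å and O2-H2 at 1.69 Å in the transition structure. For comparison, in the reactants you see a C3-N4 distance of 1.43 Å at the reactant end of the path and an O2-H2 distance of 1.03 Å at the start of the path. In the products you see an O2-C3 distance of 1.37 Å at the end of the path and an H2-O8 distance of 0.97 Å at the product end.

A second measure comes next: the Wiberg bond orders come from GFN2-xTB. What do the new bonds look like on this measure? The computation shows an O2-C3 bond order of 0.33 at the transition state and an H2-O8 bond order of 0.76. And the breaking bonds? There you find a C3-N4 bond order of 0.83 and an O2-H2 bond order of 0.09.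

What is the barrier? Now the energies: the measure is gas-phase electronic energy, from the path's first minimum; in that minimum the molecules form a single complex. Both geometries and energies rest on a neural network potential named OrbMol v2. The potential aims to copy ωB97M-V/def2-TZVPD. A small network taught on related steps at the potential's target DFT level corrected the electronic energies. For this step the calculation gives a 13.1 kcal/mol barrier. Where does the step end? The computed result is a -12.1 kcal/mol reaction energy, between the minima at either end, the products lying together as one complex. The start is one located arrangement of the partners, in one conformer, which need not be the lowest. Zero-point energy is missing from the electronic energies, and a hydrogen moves in this step. Not drawn is a hydrogen bond at all three points, from a hydroxyl hydrogen that stays on its atom to O2. Not drawn is a hydrogen bond at the start, from a hydroxyl hydrogen of the substrate that stays on its atom to a carbonyl oxygen of the acetyl methylimidazolium (one bond from C3). At the end of this path the imidazole has left the carbon; a shallow tetrahedral adduct on the way is not ruled out at the reference level.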